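`COC(C[C:8](C)([CH3:7])[N+:1](=[O:9])[O-:3])OC`

What exactly does this molecule lose, and which atoms does each new bond join?

Look at the reacting atoms as drawn. C8 carries the nitro group through N1, and it also carries two methyl groups and a methylene that links it to a carbon bearing two methoxy groups. One of those methyl groups is C7, and H7 is one of its three hydrogens. In the nitro group, N1 has a formal plus charge, O3 has a formal minus charge, and O9 is the doubly bound oxygen. The step as drawn is `COC(C[C:8](C)([CH3:7])[N+:1](=[O:9])[O-:3])OC>>COC(C[C:8](C)=[CH2:7])OC.[N:1](=[O:9])[OH:3]`. The step drawn here, read from left to right, is a five-centre loss of nitrous acid from a nitroalkane.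

On the right stand two separate molecules. One of them, `[CH2:7]=[C:8](C)CC(OC)OC`, is an alkene in which C7 is a terminal methylene, and the two methoxy groups sit at the end of its chain. The other, `[O:9]=[N:1][OH:3]`, is nitrous acid, with N1 joined to O9 and O3, and with the former H7 on O3. H7 passes from C7 to O3: H7-C7 breaks and H7-O3 forms. C8-N1 breaks, which separates the nitrogen fragment from the carbon skeleton. C7-C8 rises to a double bond. Neither N1 nor O3 bears a formal charge on the right.

Both levels are run on one set of geometries, from B3LYP-D3(BJ)/def2-SVP; reaction energies are differences between the separate, relaxed molecules of the two sides; the energies are electronic, in the gas phase. This step's reaction energy reads 30.0 kcal/mol at B3LYP-D3(BJ)/def2-SVP and 24.0 kcal/mol at ωB97M-V/def2-TZVP; that is a shift of -6.0 kcal/mol. Over 94 counted steps of this class, the median shift is -5.3 kcal/mol, with eight of ten between -6.1 kcal/mol and -4.4 kcal/mol; this step is not among those counted; it lies inside that span. For a further step in this class, the reaction energy at ωB97M-V/def2-TZVP is estimated as the one at B3LYP-D3(BJ)/def2-SVP less 5.3 kcal/mol, usually to within 0.9 kcal/mol, that span's farthest reach from its median; the margin is on the shift between the two levels alone, not on how accurate either level is. Applied to this step, the rule turns 30.0 kcal/mol into 24.7 kcal/mol (less 5.3 kcal/mol), where ωB97M-V/def2-TZVP gives 24.0 kcal/mol; the difference, 0.7 kcal/mol, is inside the margin; taken over unchanged, the value at B3LYP-D3(BJ)/def2-SVP would lie 6.0 kcal/mol from the one at ωB97M-V/def2-TZVP.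

How often such an estimate holds was counted on some computed cases of the class; for further cases it may hold less often.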